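Student: How far is the barrier of a step like this one corrected, and what margin do I keep for a further step of its class?

Tutor: Start with the groups on and next to the reacting atoms, as drawn here: `C[C:9](/[CH:4]=[N:6]/c1ccc([N+](=O)[O-])cc1)=[N+:7]=[N-:1]>>C[c:9]1[cH:4][n:6](-c2ccc([N+](=O)[O-])cc2)[n:1][n:7]1`. As drawn, from left to right, this step is a ring closure of an alpha-diazoimine to a 1,2,3-triazole.

The reacting atoms form an open chain of five: N1, N7, C9, C4 and N6. C9 is the diazo carbon. It carries a methyl group and is double-bonded to N7, the middle atom of the diazo group, which has a formal plus charge. N1 is the terminal atom of that group and has a formal minus charge. The single bond C4-C9 links the diazo carbon to the imine carbon C4, which bears one hydrogen. C4 is double-bonded to the imine nitrogen N6, and N6 bears a para-nitrophenyl group. The benzene ring of that group is the only ring in the reactant, and the nitro group on it has a formal plus charge on its nitrogen and a formal minus charge on one oxygen.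

The two ends of the chain, N1 and N6, are unbonded in the reactant. N6-N1 forms, and this one new bond closes a ring of five atoms. With the triazole drawn in localised bonds, C4-C9 rises to a double bond, and N6-C4 and C9-N7 each drop to a single bond. N6 now bears three single bonds, to C4, to N1 and to the aryl group, and N1 and N7 now carry no formal charge.

Both barriers count from the minimum at the reactant end of the path, at B3LYP-D3(BJ)/def2-SVP, with geometries and harmonic frequencies of that level, as an ideal gas at 298.15 K and 1 atm; in this class one molecule passes through the saddle point. The Gibbs free energy of activation is the electronic barrier plus the changes in zero-point energy and thermal enthalpy, plus the entropy term, which is minus the temperature times the change in entropy. For this step the calculation gives 6.9 kcal/mol in electronic energy and 7.8 kcal/mol in free energy: its correction is +0.9 kcal/mol. Taken alone the entropy term amounts to +1.7 kcal/mol; with one molecule, translation is kept and rotation nearly so, and what changes is vibration. Among 38 steps of this class the correction runs from +0.2 kcal/mol to +1.1 kcal/mol in four cases of five, with +0.8 kcal/mol as its median; the step told here lies inside that range. A margin of 0.6 kcal/mol around the electronic barrier plus 0.8 kcal/mol took in at least four in five of these steps: keep it for a further step. Applied here the rule yields 7.7 kcal/mol, the calculation 7.8 kcal/mol; that leaves 0.1 kcal/mol, which is inside the margin.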